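In `CC(=O)/[CH:4]=[N+:5](/C)[O-:9].C[C:8](CC#N)=[CH2:3]>>CC(=O)[C@H:4]1[N:5](C)[O:9][CH2:3][C@@:8]1(C)CC#N`, C4 bears an acetyl group and a double bond to N5, and N5 carries a methyl group, a formal positive charge and O9, which has the formal negative charge. On the other partner, C8 carries a methyl group and a cyanomethyl group, and C3 is a bare methylene end.

The step drawn here, read from left to right, is a 1,3-dipolar cycloaddition of a nitrone to an alkene.

Two bonds form, C4-C8 and O9-C3, and they close a ring of five atoms: C4, N5, O9, C3 and C8. C4-N5 drops to a single bond, and C8-C3 drops to a single bond.

From these structures the forecaster reasoned that the acetyl group would lower the dipole's accepting orbital and make C4 electrophilic. It reasoned that the alkene would bring no activation of its own, so that the barrier should not be strongly lowered. The quaternary centre forming at C8 should add somewhat to the barrier. The forecaster reasoned that turning two pi bonds into two sigma bonds would be strongly favourable, but that the weak nitrogen-oxygen bond and the quaternary centre beside a tertiary carbon would cost some of that gain. Lost conjugation between the nitrone and the acetyl group should reduce the gain further. The step should still be clearly exothermic.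

The first question is the height of the saddle point. What follows is electronic energy at ωB97M-V/def2-TZVP on geometries from B3LYP-D3(BJ)/def2-SVP in the gas phase, with each barrier counted from the separated molecules, wherever nothing else is named. For this saddle point the calculation gives a 17.0 kcal/mol barrier in electronic energy above the separated molecules at ωB97M-V/def2-TZVP//B3LYP-D3(BJ)/def2-SVP in the gas phase. The blind forecast of 20.0 kcal/mol for the barrier in electronic energy above the separated molecules at ωB97M-V/def2-TZVP//B3LYP-D3(BJ)/def2-SVP in the gas phase came out 3.0 kcal/mol too high.

The same saddle point carries other numbers once the kind of energy changes. Next comes an 18.3 kcal/mol barrier in electronic energy with zero-point energy above the separated molecules at ωB97M-V/def2-TZVP//B3LYP-D3(BJ)/def2-SVP in the gas phase. The step on to enthalpy brings a 17.7 kcal/mol barrier in enthalpy above the separated molecules at ωB97M-V/def2-TZVP//B3LYP-D3(BJ)/def2-SVP in the gas phase. Free energy then gives a 32.2 kcal/mol barrier in free energy (harmonic, 1 atm) above the separated molecules at ωB97M-V/def2-TZVP//B3LYP-D3(BJ)/def2-SVP in the gas phase.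

The treatment of low modes after Grimme places each vibration's entropy between that of a harmonic oscillator and that of a free rotor, closer to the rotor the softer the vibration, while zero-point energy and enthalpy stay harmonic. That treatment yields a 32.4 kcal/mol barrier in free energy (low modes after Grimme, 1 atm) above the separated molecules at ωB97M-V/def2-TZVP//B3LYP-D3(BJ)/def2-SVP in the gas phase. The change of standard state brings a 30.3 kcal/mol barrier in free energy (harmonic, 1 M) above the separated molecules at ωB97M-V/def2-TZVP//B3LYP-D3(BJ)/def2-SVP in the gas phase. With both changes in place the calculation arrives at a 30.5 kcal/mol barrier in free energy (low modes after Grimme, 1 M) above the separated molecules at ωB97M-V/def2-TZVP//B3LYP-D3(BJ)/def2-SVP in the gas phase.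

The level of theory is the remaining thing varied here. On the geometries optimised at B3LYP-D3(BJ)/def2-SVP, the saddle point's and those of the minima on both sides, the barrier in electronic energy above the separated molecules in the gas phase comes to 12.0 kcal/mol at B3LYP-D3(BJ)/def2-SVP, 22.7 kcal/mol at B3LYP/6-31G(d), 16.8 kcal/mol at ωB97X-D/6-311+G(d,p), 14.2 kcal/mol at ωB97X-D/def2-SVP and 17.0 kcal/mol at ωB97M-V/def2-TZVP. Against the level of the geometries, from B3LYP-D3(BJ)/def2-SVP to B3LYP/6-31G(d)//B3LYP-D3(BJ)/def2-SVP the barrier, counted from the separated molecules, rises by 10.7 kcal/mol; both barriers are in electronic energy in the gas phase. Against the same reference, from B3LYP-D3(BJ)/def2-SVP to ωB97X-D/6-311+G(d,p)//B3LYP-D3(BJ)/def2-SVP the barrier, counted from the separated molecules, rises by 4.8 kcal/mol; both barriers are in electronic energy in the gas phase. In a third comparison, from B3LYP-D3(BJ)/def2-SVP to ωB97X-D/def2-SVP//B3LYP-D3(BJ)/def2-SVP the barrier, counted from the separated molecules, rises by 2.2 kcal/mol; both barriers are in electronic energy in the gas phase.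

The step leads to `CC(=O)[C@H]1N(C)OC[C@@]1(C)CC#N`. The path ends with a reaction energy that comes to -24.6 kcal/mol in electronic energy between the minima at the two ends of the path at ωB97M-V/def2-TZVP//B3LYP-D3(BJ)/def2-SVP in the gas phase. The geometry level has a reaction energy that comes to -17.1 kcal/mol in electronic energy between the minima at the two ends of the path at B3LYP-D3(BJ)/def2-SVP in the gas phase. The separated species show a reaction energy that comes to -30.7 kcal/mol in electronic energy between the separate, relaxed molecules of the two sides at ωB97M-V/def2-TZVP//B3LYP-D3(BJ)/def2-SVP in the gas phase. The blind forecast of -24.0 kcal/mol for the reaction energy in electronic energy between the separate, relaxed molecules of the two sides at ωB97M-V/def2-TZVP//B3LYP-D3(BJ)/def2-SVP in the gas phase came out 6.7 kcal/mol too high.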